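Put this in front of you, as it stood in front of the forecaster, and ask what comes to mind: `c1(SC)nc2ncccc2c(N([C:8](=[O:1])[O:9][C:5](C)([CH3:3])C)CC=C)n1>>c12c(N([C:8]([OH:1])=[O:9])CC=C)nc(SC)nc1nccc2.C[C:5](C)=[CH2:3]`. In kind, the step is a loss of isobutene from a tert-butyl carbamate. What came to the forecaster's mind at once? The forecaster pictured O1 reaching across to the methyl hydrogen H3 during the cleavage of O9-C5, giving the carbamic acid and the alkene in a single step.

Read the drawing with that picture in mind. In the reactant, C8 carries O1 and O9, and O9 is bonded to C5. C3 is one of the methyl carbons on C5, and it carries H3. In the products, O1 carries the former H3, C8-O1 has dropped to a single bond, C8-O9 has risen to a double bond, and C5 and C3 are joined by a double bond.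

Which bond should stretch the furthest? The forecaster reasoned that the tertiary carbon C5 would stabilise positive charge well. It expected O9-C5 to stretch far ahead of the proton transfer. The forecaster pictured a tight ion pair at the transition state, with a tert-butyl cation-like fragment against a carbamate anion-like fragment. H3 was expected to sit caught in flight between C3 and O1. The forecaster thought the O1-H3 bond would be only partly formed there.

And the nitrogen substituent? The forecaster argued that the fused ring would pull the nitrogen lone pair away from the carbonyl group. That pull should make the carbamate a better leaving group. It should also make O1 a slightly weaker base toward H3. The forecaster reasoned that bond cleavage would count for more, with a net lowering relative to a simple alkyl carbamate. The forecaster concluded that the lack of any stabilisation for separated charge in the gas phase would keep the barrier near that of simple tert-butyl esters.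

Now you turn to the calculation. A neural network potential named OrbMol v2 gave both energies and geometries. The potential aims to copy ωB97M-V in def2-TZVPD. The electronic energies were corrected by a small network trained on like steps at the potential's target DFT level. Numbers mean gas-phase electronic energy, measured from the minimum at the start of the path. How high is the climb? This step has a barrier that comes to 41.3 kcal/mol. The blind guess of 39.0 kcal/mol for the barrier turned out 2.3 kcal/mol too low. For the step as a whole, the calculation shows an energy change of 12.8 kcal/mol from one end of the path to the other, the products lying together as one complex. The barrier comes from one starting conformer.

Now you can look at the bonds, one at a time. You need one definition for that: bond orders are Wiberg values, taken from GFN2-xTB. What about the bond that H3 leaves? The calculation returns C3-H3 measuring 1.09 Å in the path's first minimum and C3-H3 measuring 1.25 Å at the saddle point, with a bond order of 0.54 for C3-H3.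

Where does the carbon-oxygen bond that breaks stand? The optimised structures give an O9-C5 distance of 1.47 Å in the path's first minimum and O9-C5 measuring 2.21 Å in the transition structure. The guess of 2.35 Å for O9-C5 ended up 0.14 Å too long. Its computed strength at the transition state is a bond order of 0.18 for O9-C5.

Look around these atoms, at the carbonyl carbon and at the alkene carbons. The saddle point carries a bond order of 1.36 for C8-O1 and a bond order of 1.46 for C8-O9, alongside a bond order of 1.37 for C5-C3.

That leaves the bond that forms. What do you find for it? The saddle point has a bond order of 0.28 for O1-H3. Its distance is given by O1-H3 measuring 1.41 Å at the transition state, and the product has an O1-H3 distance of 0.98 Å at the product end. The blind forecast of 1.36 Å for O1-H3 at the saddle ended up 0.05 Å too short. Zero-point energy is left out of the electronic energies, while a hydrogen moves in this step.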